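`C[B:1](C)[C@H:5]1[CH:2]=[CH:9][CH:3]=[C:7]1Br`

A dimethylboryl group sits on C5 of a five-membered carbon ring, and a bromine atom sits on C7, the ring atom next to C5: `C[B:1](C)[C@H:5]1[CH:2]=[CH:9][CH:3]=[C:7]1Br>>C[B:1](C)[C@@:7]1(Br)[CH:5]=[CH:2][CH:9]=[CH:3]1`. The step drawn here, read from left to right, is a [1,5]-sigmatropic shift of a boryl group around a cyclopentadiene ring. In the reactant, C5 is the one saturated ring carbon. It bears a hydrogen atom and the boron atom B1, and B1 is bound to three carbons: the two methyl carbons and C5. The other four ring atoms make up a diene, in which C2 is doubly bonded to C9, C3 is doubly bonded to C7, and C9 and C3 are joined by a single bond. C2, C9 and C3 each bear one hydrogen atom, and C7 bears the bromine atom. The two ends of the diene, C2 and C7, are both attached to C5, which closes the ring. With four different substituents, C5 is a stereocentre as drawn. In the step, B1-C5 breaks and B1-C7 forms, and the boron atom passes to the ring neighbour of its old carbon. Within the ring, C7-C3 drops to a single bond and C9-C2 drops to a single bond, while C5-C2 rises to a double bond and C3-C9 rises to a double bond. The two methyl groups stay on B1, and the five ring atoms stay linked in one ring. In the product, `C[B:1](C)[C:7]1(Br)[CH:5]=[CH:2][CH:9]=[CH:3]1`, C7 is the saturated ring carbon and bears both the bromine atom and the dimethylboryl group, while C5 is a doubly bonded ring carbon with its one hydrogen atom. Electronic energies in the gas phase, barriers from the reactant at its lowest located minimum; both levels on geometries from B3LYP-D3(BJ)/def2-SVP. Between B3LYP-D3(BJ)/def2-SVP and B3LYP-D3(BJ)/def2-TZVP this step's barrier moves by +1.0 kcal/mol: from 9.7 kcal/mol to 10.7 kcal/mol. In its class, 46 steps computed alike, the same change comes to +0.7 kcal/mol in the median and to between +0.3 kcal/mol and +0.9 kcal/mol in eight of ten: this step lies over the upper end of that span. A next step of this class computed alike: its barrier at B3LYP-D3(BJ)/def2-SVP plus the class's median, give or take 0.4 kcal/mol, is what to expect at B3LYP-D3(BJ)/def2-TZVP: it held in eight of ten or more of these steps. For this step the sum is 10.4 kcal/mol and the barrier at B3LYP-D3(BJ)/def2-TZVP 10.7 kcal/mol: 0.3 kcal/mol apart, within the allowance; that allowance is the span's longer side: a step can lie beyond the nearer end of the span and within the allowance; with nothing added the two barriers lie 1.0 kcal/mol apart; this step is itself among the 46 steps counted.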